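Which groups sit on or next to the reacting atoms in `COC(OC)[CH2:9][CH2:6][Se@:1](C)=[O:5]>>COC(OC)[CH:9]=[CH2:6].C[Se:1][OH:5]`?

The step drawn here, read from left to right, is a selenoxide syn elimination.

The left side is one molecule, `COC([CH2:9][CH2:6][Se@:1](C)=[O:5])OC`. The selenium atom Se1 bears a methyl group and the doubly bound oxygen O5, and it is drawn with a defined configuration. Its third neighbour is C6, a methylene carbon joined to C9, a second methylene carbon. H9 is one of the two hydrogens on C9. The acetal carbon also stands on C9, and its two methoxy groups lie one atom further out. H9 and Se1 are therefore bound to adjacent carbons. Neither side carries a formal charge as drawn.

What stands on the right side? There are two molecules. One, `[CH2:6]=[CH:9]C(OC)OC`, is an alkene with C6 as its methylene end and the acetal carbon on C9. The other, `C[Se:1][OH:5]`, has Se1 joined to a hydroxyl group made up of O5 and the former H9, and it carries no configuration mark.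

Which bonds are new, and which are gone? H9-O5 forms. H9-C9 breaks, and C6-Se1 breaks. C9-C6 rises to a double bond. The selenium-oxygen bond is drawn double on the left and single on the right.

Both reaction energies are taken between the separate, relaxed molecules of the two sides, the reactant side's energy being taken off the product side's; everything here is at B3LYP-D3(BJ)/def2-SVP in the gas phase, the geometries and harmonic frequencies too; throughout this class one molecule becomes two; 298.15 K, every species an ideal gas at 1 atm. The electronic reaction energy of this step, 5.7 kcal/mol, becomes -10.0 kcal/mol in free energy: the correction amounts to -15.7 kcal/mol. By itself the entropy term is -13.9 kcal/mol: each of the two products has translation and rotation of its own, where the one reactant had a single share; the rest of the correction, -1.8 kcal/mol, is zero-point energy and thermal enthalpy.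

Over 8,144 computed steps of every class in which one molecule becomes two (up to 24 non-hydrogen atoms), the corrections have their median at -15.1 kcal/mol; -17.1 kcal/mol to -13.3 kcal/mol holds four in five; for a similar step of a class not counted here: take 15.1 kcal/mol off its electronic reaction energy; margin 2.0 kcal/mol. That margin comes from the steps counted, most of which lose a small molecule, and does not hold for every class: many steps that split a molecule take off about 18 kcal/mol.

-15.1 kcal/mol is the median correction of 106 counted steps of this one class; four in five of them lie from -16.4 kcal/mol to -14.1 kcal/mol; the step told here stands inside that range. With the class known, take 15.1 kcal/mol off a further step's electronic reaction energy to get the one in free energy, with a margin of 1.3 kcal/mol, as far as that range reaches from the median; it is the correction's spread that the margin measures: how accurate the reaction energy is at this level is another matter.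

On this step the coarser rule gives -9.4 kcal/mol against -10.0 kcal/mol computed: 0.6 kcal/mol apart, inside the coarser rule's margin of 2.0 kcal/mol. The class's rule yields 5.7 kcal/mol less 15.1 kcal/mol, that is -9.4 kcal/mol, and leaves 0.6 kcal/mol to the computed -10.0 kcal/mol: inside the class's margin of 1.3 kcal/mol; of the two rules neither lands nearer.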